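Which bonds have to be made and which have to be broken in `CC(=O)[CH:4]=[N+:9]=[N-:5].C[C:8](C)=[S:1]>>CC(=O)[C@@H:4]1[N:9]=[N:5][C:8](C)(C)[S:1]1`?

The step drawn here, read from left to right, is a 1,3-dipolar cycloaddition of a diazo compound to a thiocarbonyl group.

Two bonds form, C4-S1 and N5-C8. Nothing has to come fully apart: C4-N9 drops to a single bond and S1-C8 drops to a single bond, and each of those pairs of atoms stays joined. Now look at each molecule in turn. The diazo compound `CC(=O)[CH:4]=[N+:9]=[N-:5]` has a carbon, C4, that carries one hydrogen and an acetyl group and is doubly bonded to N9. N9 is the central nitrogen, with a formal positive charge, and N5 is the terminal nitrogen, with a formal negative charge. The thiocarbonyl partner `C[C:8](C)=[S:1]` has a carbon, C8, that carries two methyl groups and is doubly bonded to the sulfur S1. The product `CC(=O)[C@@H:4]1[N:9]=[N:5][C:8](C)(C)[S:1]1` is a five-membered ring of C4, N9, N5, C8 and S1, with no formal charge on any atom. In it, C4 bears four different substituents: hydrogen, the acetyl group, N9 and S1. It is drawn as a stereocentre of one configuration. C8 bears its two methyl groups, N5 and S1.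

Barriers are heights above the separated molecules; nothing was optimised in a solvent model: the gas-phase geometries are kept, and the energy in such a model is computed on them as they are; every barrier here is an electronic energy at B3LYP-D3(BJ)/def2-SVP. From a conductor-like polarizable continuum model of acetonitrile to the SMD (solvation model based on density) continuum model of acetonitrile this step's barrier goes from 8.6 kcal/mol to 7.9 kcal/mol: a change of -0.7 kcal/mol. In the class as counted, 48 steps, a median shift of -0.6 kcal/mol is found, and a span of -0.9 kcal/mol to -0.1 kcal/mol for eight of ten; this step belongs to those counted and lies within that span. With a further step of the class in view, the barrier in the conductor-like model of acetonitrile less 0.6 kcal/mol serves as the estimate of the one in the SMD model of acetonitrile; the margin that goes with the estimate is 0.5 kcal/mol, the span's greatest distance from the median; no error of a continuum model is in that margin, only the spread of the shift; with 0.5 kcal/mol of margin on 0.6 kcal/mol, eight cases of ten share the sign of the shift, while its size runs from -0.9 kcal/mol to -0.1 kcal/mol. This step's barrier by the rule is 8.6 kcal/mol less 0.6 kcal/mol, which is 8.0 kcal/mol, while the SMD model of acetonitrile gives 7.9 kcal/mol, a distance of 0.1 kcal/mol, inside the margin; the barrier in the conductor-like model of acetonitrile, left as it is, lies 0.7 kcal/mol from the value computed in the SMD model of acetonitrile.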